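`CC(C)C[C:6](=[CH2:2])[CH-:5][N+:3]#[C:8]C`

A methyl group on C8, an isobutyl group on C6 and a methylene end at C2: these are the groups that the drawing places on the reacting atoms of `CC(C)C[C:6](=[CH2:2])[CH-:5][N+:3]#[C:8]C>>CC(C)C[C:6]1=[CH:5][N:3]=[C:8](C)[CH2:2]1`. C5 carries a single hydrogen.

As drawn, from left to right, this step is a 1,5-electrocyclisation of a C-vinyl nitrile ylide.

What is the molecule on the left? It is an open chain of five reacting atoms, C2, C6, C5, N3 and C8, with a carbon-carbon double bond at one end and a carbon-nitrogen triple bond at the other. It is neutral overall, and its drawing holds two formal charges: minus on C5, plus on N3.

What is the molecule on the right? It is a five-membered ring with one nitrogen in it and no formal charge anywhere. The ring holds one carbon-carbon double bond, one carbon-nitrogen double bond and one methylene group.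

Which bonds are new, and which are gone? C8-C2 forms, joining the two ends of the chain and closing the ring; it is the one new bond. No pair of atoms bonded on the left stands apart on the right. C6-C2 drops to a single bond, and C5-C6 rises to a double bond. C8-N3 is drawn triple on the left and double on the right.

In this class one molecule becomes another; the geometries, the harmonic frequencies and the energies all come from one level, B3LYP-D3(BJ)/def2-SVP in the gas phase; the two reaction energies told here are taken between the reactant and the product, each at its lowest located minimum, as the product side's energy less the reactant side's. This step's reaction energy is -41.5 kcal/mol in electronic energy and -39.8 kcal/mol with zero-point energy: a correction of +1.7 kcal/mol. Zero-point energy is what vibrations hold even at absolute zero; no molecule is gained or lost here, so the correction reflects stiffer or softer vibrations, not more or fewer of them. For the 14,077 computed steps of whatever class in which one molecule becomes another, the largest with 26 non-hydrogen atoms, the median of the corrections is 0.0 kcal/mol and four in five fall between -0.9 kcal/mol and +1.8 kcal/mol; where no class is known, nothing is added to the electronic reaction energy; keep a margin of 1.8 kcal/mol. Among 99 counted steps of this class the median correction is +1.9 kcal/mol; +1.6 kcal/mol to +2.1 kcal/mol holds four in five; the step told here stands inside that range. To estimate the reaction energy with zero-point energy of a further step of this class, add 1.9 kcal/mol to its electronic reaction energy and allow 0.3 kcal/mol, that range's farthest reach from its median; the two margins come from how far the corrections scatter; the error of the level itself is in neither. On this step the coarser rule adds nothing: -41.5 kcal/mol against -39.8 kcal/mol computed, 1.7 kcal/mol apart, inside the coarser rule's margin of 1.8 kcal/mol. With the class's median instead, -41.5 kcal/mol plus 1.9 kcal/mol makes -39.6 kcal/mol, 0.2 kcal/mol away from the computed -39.8 kcal/mol, inside the class's margin of 0.3 kcal/mol; on this step the class's rule is the closer of the two. B3LYP-D3(BJ)/def2-SVP puts this step's electronic reaction energy too high: on the same geometries ωB97M-V/def2-TZVP gives -50.7 kcal/mol.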